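`[CH:5]#[N+:1][O-:6].CS[CH:9]=[CH2:4]`

Take a look, class, at what stays the same in both reactions. The partner is `[CH2:4]=[CH:9]SC` each time, with the sulfur on C9 and C4 as the methylene end. The other reactant brings the same chain of three atoms each time, C5, N1 and O6. Two new bonds form in the same step: C5-C4 and O6-C9. C4-C9 drops to a single bond, and C5-N1 drops from a triple to a double bond. A ring of five atoms closes, made of C4, C5, N1, O6 and C9. All of this you can read from the drawings.

What differs? One group, the one on C5. In `[CH:5]#[N+:1][O-:6]` that group is hydrogen, and in `O=[N+]([O-])c1ccc([C:5]#[N+:1][O-:6])cc1` it is a 4-nitrophenyl ring. Call these the hydrogen member and the 4-nitrophenyl member. C5 gains a bond in this step, and the group stands directly on that reacting atom. That leaves you with two questions. What does the group do to the barrier? And what does it do at the transition state, on C5 and on the other reacting atoms?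

Begin with the barrier. Barriers are counted from the separated molecules; unless something else is named they are given in electronic energy, in the gas phase, at ωB97M-V/def2-TZVP//B3LYP-D3(BJ)/def2-SVP. Now put the two reactions side by side: going from the hydrogen member to the 4-nitrophenyl member lowers the barrier in electronic energy above the separated molecules at ωB97M-V/def2-TZVP//B3LYP-D3(BJ)/def2-SVP in the gas phase by 1.8 kcal/mol, from 12.1 kcal/mol to 10.3 kcal/mol.

Next, the transition states. By bond order is meant the Wiberg bond order in the IAO basis, by charge the IAO charge, at B3LYP-D3(BJ)/def2-SVP. Where on the path do they stand? The transition state is early in both members. The group sits on C5, so ask about C5-C4, and then about its partner bond O6-C9. How far has each one come, and what charge do C4 and C9 carry? The two members are about the same in the share of its change in bond order that C5-C4 has made, the share of its change in bond order that O6-C9 has made, the charge on C4 and the charge on C9, all at the transition state.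

And C5 itself, the atom that carries the group? The charge on C5 at the transition state of the 4-nitrophenyl member, 0.03 e, is more positive than that at the transition state of the hydrogen member, -0.14 e. Move along the chain to O6, the other atom of the reactant that takes up a new bond. There you find -0.35 e on O6 at the transition state of the hydrogen member, and beside it -0.33 e on O6 at the transition state of the 4-nitrophenyl member.

Which new bond has come further within the hydrogen member? At the transition state of the hydrogen member, O6-C9 is less advanced than C5-C4.

Where does each step end? Both reactions close to the ring you drew, `CS[C@@H]1CC=NO1` in one and `CS[C@H]1CC(c2ccc([N+](=O)[O-])cc2)=NO1` in the other. Compare the two energies of reaction: the reaction energy in electronic energy between the separate, relaxed molecules of the two sides at ωB97M-V/def2-TZVP//B3LYP-D3(BJ)/def2-SVP in the gas phase for the 4-nitrophenyl member, -52.9 kcal/mol, is lower than that for the hydrogen member, -50.5 kcal/mol.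

Finally, look at the two barriers again, and judge the pair for yourselves: the barrier in electronic energy above the separated molecules at B3LYP-D3(BJ)/def2-SVP in the gas phase for the hydrogen member, 6.6 kcal/mol, is higher than that for the 4-nitrophenyl member, 4.5 kcal/mol.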